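`C[c:9]1[cH:7][cH:4]c(=O)o[cH:6]1.C1CC1[C:8]#[CH:2]>>C[C:9]1=[CH:7][C@@H:4]2C(=O)O[C@H:6]1[CH:2]=[C:8]2C1CC1`

`C[c:9]1[cH:7][cH:4]c(=O)o[cH:6]1.FC(F)(F)[C:8]#[CH:2]>>C[C:9]1=[CH:7][C@@H:4]2C(=O)O[C@H:6]1[CH:2]=[C:8]2C(F)(F)F`

As drawn, from left to right, either reaction is a Diels-Alder reaction of a 2-pyrone with an alkyne.

What stays the same in both reactions: the pyrone, a six-membered ring of C4, C7, C9, C6, the ring oxygen and the carbonyl carbon, with a methyl group on C9 and the diene running from C4 through C7 and C9 to C6. The partner each time is a terminal alkyne, C8 triple-bonded to C2, and C2 carries a hydrogen. Two bonds form, C4-C8 and C6-C2, and no bond is drawn as breaking. C7-C9 rises to a double bond. C4-C7 drops to a single bond, C9-C6 drops to a single bond, and C8-C2 drops from a triple to a double bond. The one group that is changed sits on C8: a cyclopropyl ring in the cyclopropyl member, a trifluoromethyl group in the trifluoromethyl member. So it stands directly on an atom that gains a bond. Each product is a bridged bicyclic lactone with C4 and C6 as bridgeheads, joined by three two-atom bridges: the carbonyl carbon with the ring oxygen, C7 with C9, and C8 with C2. The new six-membered ring runs C4, C7, C9, C6, C2, C8.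

A barrier means, for both members, the height above the separated molecules; two barriers that lie 1.0 kcal/mol or less apart count as too close to call; both media are asked on one set of geometries, optimised in the gas phase; the numbers compared are electronic energies at B3LYP-D3(BJ)/def2-SVP. In the gas phase, the cyclopropyl member has a barrier of 17.8 kcal/mol and the trifluoromethyl member one of 15.5 kcal/mol, a gap of 2.3 kcal/mol with the trifluoromethyl member as the lower. In a conductor-like polarizable continuum model of acetonitrile the calculation gives 19.0 kcal/mol for the cyclopropyl member and 15.5 kcal/mol for the trifluoromethyl member, a gap of 3.5 kcal/mol with the trifluoromethyl member as the lower. Between the gas phase and the conductor-like model of acetonitrile the two barriers move by +1.2 kcal/mol (the cyclopropyl member) and 0.0 kcal/mol (the trifluoromethyl member); the gap, the trifluoromethyl member's barrier less the cyclopropyl member's, goes from -2.3 kcal/mol to -3.5 kcal/mol: a move of 1.2 kcal/mol. With 533 pairs of 315 reactions of this class counted, a gap moves by 0.5 kcal/mol in the median where a barrier moves by 1.2 kcal/mol (sizes alone), and by 0.9 kcal/mol or less in eight pairs of ten; among the 344 pairs with a called gap in the gas phase the order is the same in the conductor-like model of acetonitrile for 308, the other way round for none and too close to call for 36; this pair is among those counted. With a further pair of the class in view, the gap in the conductor-like model of acetonitrile is estimated as the gap in the gas phase, plus or minus 0.9 kcal/mol in eight cases of ten; a single barrier is another matter: its median move, 1.2 kcal/mol, is at least twice the gap's, 0.5 kcal/mol; none of these numbers says how accurate the continuum model is. The gap of this pair moves by 1.2 kcal/mol, which lies beyond the 0.9 kcal/mol of eight in ten; the trifluoromethyl member has the lower barrier in the gas phase and in the conductor-like model of acetonitrile alike: the order holds.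

How often such an estimate holds was counted on some computed cases of the class; for further cases it may hold less often.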